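`C/[CH:4]=[CH:8]\[C:5](C)=[CH:2]/N`

Both members are dienes in which the four reacting carbons stand in a row: C2, C5, C8 and C4. In the amino member the reaction is `C/[CH:4]=[CH:8]\[C:5](C)=[CH:2]/N>>C[CH:4]1[CH:8]=[C:5](C)[CH:2]1N`, in the methyl member `C/[CH:4]=[CH:8]\[C:5](C)=[CH:2]/C>>C[CH:4]1[CH:8]=[C:5](C)[CH:2]1C`. As drawn, C2-C4 forms and closes a ring of four atoms. C5-C2 drops to a single bond. C8-C4 drops to a single bond as well, and C5-C8 rises to a double bond. C4 carries a methyl group and C5 carries a methyl group in both members. The one change is the group on C2, an amino group or a methyl group, and C2 is one of the two atoms that are joined by the new bond. The varied group thus stands directly on a reacting atom.

From the structures alone, the forecaster reasoned that the methyl group on the terminal carbon would have little electronic say in the closure. The forecaster argued that the amino lone pair would stabilise the open diene, and that this stabilisation would vanish in the ring. It reasoned that this effect alone should work against closure. The forecaster judged that the lone pair would also mix into the twisted array of the transition state, and that this help would outweigh what the reactant gives up. The amino member was therefore expected to close with the lower barrier, by a moderate margin.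

For the energies, barriers are counted from the reactant as the data set optimised it on its own; unless something else is named they are given in electronic energy, in the gas phase, at B3LYP-D3/TZVP. The energies are the RGD1 data set's own, at B3LYP-D3/TZVP; the set assigned each saddle point to its reaction with a trained classifier and reports no path followed from any of them at a DFT level; bond orders and charges are ours, at B3LYP-D3(BJ)/def2-SVP on the data set's geometries. On which member closes with the lesser climb: the blind forecast that the amino member would have the lower barrier does not hold: the barrier in electronic energy at B3LYP-D3/TZVP in the gas phase (above the reactant as the data set optimised it on its own) for the amino member, 56.1 kcal/mol, is higher than that for the methyl member, 53.0 kcal/mol. The calculation gives the difference directly: the barrier in electronic energy at B3LYP-D3/TZVP in the gas phase (above the reactant as the data set optimised it on its own) of the amino member lies 3.1 kcal/mol above that of the methyl member. On the size of the gap: the blind forecast of 5.0 kcal/mol for the gap by which the amino member would lie below the other, both barriers taken in electronic energy at B3LYP-D3/TZVP in the gas phase (above the reactant as the data set optimised it on its own), came out 8.1 kcal/mol too large.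

The two product sides come next, and the calculation finds that the reaction energy in electronic energy at B3LYP-D3/TZVP in the gas phase (between the molecules of the two sides, each as the data set optimised it on its own) for the amino member, 14.1 kcal/mol, is higher than that for the methyl member, 9.9 kcal/mol.

What remains is the saddle point of each member, set beside the other. For this, charges are IAO charges and bond orders are Wiberg bond orders in the IAO basis, at B3LYP-D3(BJ)/def2-SVP on the data set's geometries. The bond to ask about is C2-C4, which has the varied group at one of its atoms. The calculation finds that the share of its change in bond order that C2-C4 has made at the transition state of the amino member, 47%, is smaller than that at the transition state of the methyl member, 54%. On the position of the saddle point between the two sides, the transition state is central in both members. The charges on the two atoms of the new bond can then be taken in turn. At the carbon that bears the varied group, the charge on C2 at the transition state of the amino member, 0.00 e, is more positive than that at the transition state of the methyl member, -0.11 e. At the other terminus, which bears a methyl group in both members, the charge on C4 at the transition state of the amino member, -0.17 e, is more negative than that at the transition state of the methyl member, -0.09 e. Which charge on C4 goes with the lower barrier here?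

In this pair the lower barrier in electronic energy at B3LYP-D3/TZVP in the gas phase goes with the less negative charge on C4 at the transition state.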